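`CS[C:4]1=[C:9](C)[C@@:5]2(C(F)(F)F)[C:6](=O)[O:7][C@@H:3]1[CH:11]=[CH:2]2>>O=[C:6]=[O:7].CS[c:4]1[cH:3][cH:11][cH:2][c:5](C(F)(F)F)[c:9]1C`

`CS[C:4]1=[C:9](C)[C@:5]2(Cl)[C:6](=O)[O:7][C@H:3]1[CH:11]=[CH:2]2>>O=[C:6]=[O:7].CS[c:4]1[cH:3][cH:11][cH:2][c:5](Cl)[c:9]1C`

Read from left to right, both reactions drawn here are of one class: each is a retro-Diels-Alder loss of carbon dioxide from the bicyclic adduct of a 2-pyrone and an alkyne.

The bicyclic skeleton is the same in the trifluoromethyl member and the chloro member. C5 and C3 are the bridgeheads, and three bridges of two atoms each join them. C9 and C4 form one bridge and are joined by a double bond. C2 and C11 form another, also joined by a double bond. The third is the lactone bridge, with the carbonyl carbon C6 attached to C5 and the ring oxygen O7 attached to C3. C4 bears a methylthio group, C9 a methyl group and C3 a hydrogen.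

Two bonds break in both reactions, C5-C6 and C3-O7, and no new bond forms between atoms that were apart. Both broken bonds belong to the lactone bridge, which leaves as carbon dioxide and takes C6 and O7 with it.

The one difference is the group on C5: a trifluoromethyl group in the trifluoromethyl member and a chlorine atom in the chloro member. This group stands directly on a reacting atom, one that loses a bond, and C9 with its methyl group is the next atom along the ring.

The other product is a benzene ring with three substituents in a row. The methyl group stands in the middle, with the methylthio group on one side and the trifluoromethyl group or chlorine atom on the other.

No lower barrier is named where the two lie within 1.0 kcal/mol; a barrier means, for both members, the height above the reactant at its lowest located minimum; the geometries come from the gas phase for both media; the numbers compared are electronic energies at B3LYP-D3(BJ)/def2-SVP.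

The trifluoromethyl member's barrier stands at 16.3 kcal/mol and the chloro member's at 15.1 kcal/mol in the gas phase; the gap is 1.2 kcal/mol, and the lower barrier is the chloro member's.

The trifluoromethyl member comes to a barrier of 15.6 kcal/mol in a conductor-like polarizable continuum model of toluene, the chloro member to one of 14.6 kcal/mol: 1.0 kcal/mol apart, and so too close to call.

Set against the gas phase, the conductor-like model of toluene moves the trifluoromethyl member's barrier by -0.7 kcal/mol and the chloro member's by -0.5 kcal/mol: the gap (the chloro member's barrier less the trifluoromethyl member's) goes from -1.2 kcal/mol to -1.0 kcal/mol and so moves by 0.2 kcal/mol.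

Across 329 counted pairs of 247 reactions in this class, the same change of medium moves a barrier by 0.5 kcal/mol in the median and a pair's gap by 0.2 kcal/mol, sizes without sign; eight of ten gaps move by 0.4 kcal/mol or less; 129 of the pairs have a gap that is called in the gas phase: in the conductor-like model of toluene the order is kept in 115 of these, turned round in none and too close to call in 14; this pair is among those counted.

For a further pair of this class, the gap in the conductor-like model of toluene is estimated as the gap in the gas phase, plus or minus 0.4 kcal/mol in eight cases of ten; against a gap's 0.2 kcal/mol, a barrier's own median move is 0.5 kcal/mol: twice as much or more; the 0.4 kcal/mol comes from the spread of the gaps' moves and says nothing of the error of the continuum model.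

For this pair the gap's move is 0.2 kcal/mol: within the 0.4 kcal/mol that covers eight cases of ten; the pair's order, called in the gas phase, comes too close to call in the conductor-like model of toluene.

How often such an estimate holds was counted on some computed cases of the class; for further cases it may hold less often.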